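The methoxy member is drawn as `Fc1ccc([N:7]=[N+:9]=[N-:8])cc1.CO[C:1]#[CH:3]>>CO[c:1]1[n:7](-c2ccc(F)cc2)[n:9][n:8][cH:3]1`, and the methoxymethyl member as `Fc1ccc([N:7]=[N+:9]=[N-:8])cc1.COC[C:1]#[CH:3]>>COC[c:1]1[n:7](-c2ccc(F)cc2)[n:9][n:8][cH:3]1`.

The two reactions shown share their class: either one, taken from left to right as drawn, is a 1,3-dipolar cycloaddition of an azide to an alkyne.

The single change between the two structures is the group on C1: a methoxy group in the methoxy member, a methoxymethyl group in the methoxymethyl member. On the left-hand side of each reaction stand two molecules: a fluorophenyl azide, whose nitrogen chain N7, N9, N8 is joined to the ring through N7, and a terminal alkyne, whose triple bond links C1 to C3, the carbon that carries the hydrogen. On the right-hand side stands one molecule, a five-membered triazole ring built from C1, N7, N9, N8 and C3. It has two bonds that the left-hand side has not: N7-C1 and N8-C3. What is gone is the triple bond between C1 and C3, the two double bonds of the azide chain, between N7 and N9 and between N9 and N8, and the formal charges on N9 and N8; these three atom pairs are now joined by ring bonds. On both sides the varied group stands on C1, an atom whose bonds change, and on the right-hand side C1 is adjacent to the fluorophenyl-bearing N7. In the methoxy member the oxygen of the group is bonded directly to C1. In the methoxymethyl member a methylene carbon is bonded to C1, and the oxygen is bonded to that methylene carbon.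

The four reaction energies are electronic energies, computed at B3LYP-D3(BJ)/def2-SVP; structures are not part of the comparison: reactants and products are the gas-phase ones in both media; reaction energies are ranked with their signs, the more negative being the lower, and not ranked at 1.0 kcal/mol or less apart; right-hand side less left-hand side, taken between the separate, relaxed molecules of the two sides: that is either member's reaction energy.

For the reaction energy in the gas phase the calculation returns -77.2 kcal/mol for the methoxy member and -74.7 kcal/mol for the methoxymethyl member, so that the methoxy member lies 2.5 kcal/mol lower.

The methoxy member has a reaction energy of -77.7 kcal/mol in a conductor-like polarizable continuum model of toluene, the methoxymethyl member one of -74.9 kcal/mol: a difference of 2.8 kcal/mol, and the methoxy member lies lower.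

The difference, the methoxymethyl member's reaction energy less the methoxy member's, is itself a reaction energy: that of a formal exchange, the methoxymethyl member's reaction run forwards and the methoxy member's run backwards.

Putting the conductor-like model of toluene in place of the gas phase shifts the methoxy member's reaction energy by -0.5 kcal/mol and the methoxymethyl member's by -0.2 kcal/mol; the difference between the two changes by 0.3 kcal/mol, from +2.5 kcal/mol to +2.8 kcal/mol.

From 327 reactions of this class 420 pairs were formed and counted: by size, reaction energies shift by 0.6 kcal/mol in the median and differences change by 0.2 kcal/mol; eight in ten differences change by no more than 0.6 kcal/mol; ranking is possible in the gas phase for 264 pairs: in the conductor-like model of toluene the ranking comes out the same in 237, opposite in none, too close to call in 27; this pair is part of that count.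

For one more pair from the class, estimate the difference in the conductor-like model of toluene by the one in the gas phase; eight times out of ten the two lie within 0.6 kcal/mol; the lower member stays the lower in 237 of 264 pairs that can be ranked; for a single reaction energy the median shift is 0.6 kcal/mol, two times the difference's 0.2 kcal/mol or more; what is measured is the change of medium, not the error of the continuum model.

Carried over unchanged, this pair's difference would be off by 0.3 kcal/mol, within the 0.6 kcal/mol allowed; in the gas phase as in the conductor-like model of toluene, the lower reaction energy belongs to the methoxy member.

How often such an estimate holds was counted on some computed cases of the class; for further cases it may hold less often.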